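As drawn, the reaction `C[C:7](=[O:6])[N-:2][N+:3]#[C:8]c1cccc(C#N)c1>>C[c:7]1[o:6][c:8](-c2cccc(C#N)c2)[n:3][n:2]1` places an acetyl group, made up of C7, O6 and a methyl group, on N2, and a phenyl ring on C8, with a cyano group meta to that carbon. The step drawn here, read from left to right, is a ring closure of an N-acyl nitrile imine to a 1,3,4-oxadiazole. The reactant is an open chain in its reacting part: N2 carries the formal negative charge, N3 carries the formal positive charge, and N3 is joined to C8 by a triple bond. C7 holds a double bond to O6 and a single bond to N2. The one new bond is C8-O6, which forms between the carbonyl oxygen and the carbon bearing the phenyl ring, and it closes a five-membered ring of O6, C7, N2, N3 and C8. Written with localised bonds, the product shows three further changes: C7-O6 drops to a single bond, N2-C7 rises to a double bond, and the triple bond C8-N3 becomes a double bond. The product carries no formal charges. As its zero a barrier has the reactant at its lowest located minimum; every structure stays as optimised in the gas phase; a solvent model changes the energy alone; every barrier here is an electronic energy at B3LYP-D3(BJ)/def2-SVP. This step's barrier stands at 5.7 kcal/mol in the gas phase and at 6.5 kcal/mol in a conductor-like polarizable continuum model of toluene, and the shift is +0.8 kcal/mol. Across the 134 steps counted in this class, this change of medium moves the barrier by +0.8 kcal/mol in the median; +0.3 kcal/mol to +1.0 kcal/mol covers eight of ten steps; this step is one of the counted; it lies within that span. Where a further step of this class comes in, the class's rule gives that step's barrier in the conductor-like model of toluene as the one in the gas phase plus 0.8 kcal/mol, plus or minus 0.5 kcal/mol (so far does the span reach from its median); such a margin leaves the continuum model's own error aside; the margin of this class is larger than half of its median shift (0.5 kcal/mol against 0.8 kcal/mol): in eight of ten counted steps the barrier shifts the same way, by +0.3 kcal/mol at one end and +1.0 kcal/mol at the other. For the step at hand, 5.7 kcal/mol plus 0.8 kcal/mol gives 6.5 kcal/mol, the very value computed in the conductor-like model of toluene, to the tenth; the barrier in the gas phase, left as it is, lies 0.8 kcal/mol from the value computed in the conductor-like model of toluene.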